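`C[N:9](C)[CH:8](C)C.C[C:3](N)=[O:6]`

The bonds to be made and broken run between N9, C8, C3 and O6 in this reaction: `C[N:9](C)[CH:8](C)C.C[C:3](N)=[O:6]>>C[C@@:3](N)([O:6][CH:8](C)C)[N:9](C)C`. This step is classed by the bonds that change in it: a carbon-nitrogen bond forms, a carbon-oxygen bond forms, a carbon-nitrogen bond breaks and a carbon-oxygen double bond becomes a single bond; the other members are steps that start from two molecules, taken from a public data set and computed anew, that share this pattern. The class takes in which changing bonds share an atom and leaves out all else in a structure; in size the members go up to 10 non-hydrogen atoms.

The first molecule is a tertiary amine. Its nitrogen, N9, carries two methyl groups and an isopropyl group. That isopropyl group is attached through C8, a carbon that bears one hydrogen and two methyl groups. The second molecule is acetamide. Its C3 carries a methyl group and an amino group and is double-bonded to O6, the one oxygen atom in the pair. Both molecules are neutral as drawn.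

Two new bonds join the amine to the amide: N9-C3 forms, and C8-O6 forms. The amine loses one bond of its own: C8-N9 breaks, which takes the isopropyl group off N9 and leaves it on O6. In the amide, C3-O6 drops to a single bond. All four changes belong to the same step, and at the saddle point the reacting atoms N9, C3, O6 and C8 form a ring of four atoms.

The product is one neutral molecule. C3 now bears four different groups, namely methyl, amino, dimethylamino and isopropoxy, and it is drawn as a stereocentre. O6 is an ether oxygen between C3 and C8.

In this class two molecules meet at the saddle point; its barriers here are measured from the separated molecules, at B3LYP-D3(BJ)/def2-SVP, on that level's own geometries and harmonic frequencies, each gas ideal at 1 atm, 298.15 K. Three terms lead from the electronic barrier to the free energy of activation: zero-point energy, thermal enthalpy, and minus the temperature times the entropy, each as a change. The electronic barrier of this step, 70.3 kcal/mol, becomes 85.9 kcal/mol in free energy: the correction amounts to +15.6 kcal/mol. Two molecules become one unit at the saddle point, so free motion turns into vibration: the entropy term alone comes to +15.6 kcal/mol. Four in five of 120 counted steps of the class show a correction from +11.8 kcal/mol to +15.4 kcal/mol, median +14.0 kcal/mol; this step's correction lies over that range. For a further step of the class: its electronic barrier plus 14.0 kcal/mol, margin 2.2 kcal/mol: enough in at least four of five counted steps. Here: 70.3 kcal/mol plus 14.0 kcal/mol makes 84.3 kcal/mol, against 85.9 kcal/mol computed: 1.6 kcal/mol apart, inside the margin; the margin is the longer of that range's two sides from the median, so a step beyond the end nearer the median can still lie inside it.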